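Which nitrogen of the azide ends up on the carbon that carries the side chain? Start with the two partners and their labels, `CC[N:2]=[N+:4]=[N-:6]` and `COCC[C:7]#[CH:9]`. In the azide, N2 carries the ethyl group, N6 is the terminal nitrogen, and N4 stands between them. In the alkyne, C7 carries the methoxyethyl chain and C9 carries a hydrogen. What has to happen? Each end of the azide has to bond to one end of the triple bond, and you can pair those ends in two ways.

The one pairing is `CC[N:2]=[N+:4]=[N-:6].COCC[C:7]#[CH:9]>>CC[n:2]1[n:4][n:6][c:7](CCOC)[cH:9]1`. Here N2-C9 forms and N6-C7 forms. The product is `CC[n:2]1[cH:9][c:7](CCOC)[n:6][n:4]1`, with the substituted carbon C7 bonded to the terminal nitrogen N6. The other pairing is `CC[N:2]=[N+:4]=[N-:6].COCC[C:7]#[CH:9]>>CC[n:2]1[n:4][n:6][cH:9][c:7]1CCOC`. Here N2-C7 forms and N6-C9 forms. The product is `CC[n:2]1[n:4][n:6][cH:9][c:7]1CCOC`, with C7 bonded to N2, the nitrogen that carries the ethyl group. Count the atoms of either product: N2, N4, N6, C7 and C9 make a five-membered ring. Let us name the routes by that difference: the terminal-nitrogen path and the substituted-nitrogen path.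

So two questions are open, and you should hold on to both. How far have the new bonds come at each transition state? And which path has the lower barrier?

You need one convention for the first question: bond orders are Wiberg bond orders in the IAO basis, at B3LYP-D3(BJ)/def2-SVP.

Take the terminal-nitrogen path. Its optimised saddle point has 2.17 Å for N2-C9 and 2.21 Å for N6-C7 at the transition state of the substituted carbon at terminal nitrogen path. How far have these two bonds travelled? In the calculation, N2-C9 has covered 23% of the way to its product bond order, and N6-C7 has covered 21% of the way to its product bond order.

Now turn to the substituted-nitrogen path. Its saddle point has 2.24 Å for N2-C7 and 2.12 Å for N6-C9 at the transition state of the substituted carbon at substituted nitrogen path. And the progress? Here N2-C7 has covered 20% of the way to its product bond order, and N6-C9 has covered 24% of the way to its product bond order.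

On to the second question. Both paths start from the same two molecules, and that gives you one common reference. Unless something else is named, barriers are counted from the separated molecules and given in electronic energy, in the gas phase, at ωB97M-V/def2-TZVP//B3LYP-D3(BJ)/def2-SVP. Now put the two paths next to each other. From the substituted carbon at terminal nitrogen path to the substituted carbon at substituted nitrogen path the barrier in electronic energy above the separated molecules at ωB97M-V/def2-TZVP//B3LYP-D3(BJ)/def2-SVP in the gas phase goes down by 1.3 kcal/mol, from 22.0 kcal/mol to 20.7 kcal/mol. What is the verdict of the calculation? The substituted carbon at substituted nitrogen path is favoured over the substituted carbon at terminal nitrogen path, of the paths computed.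

What sets the two transition states apart? Begin with their place on the path. The transition state is early in both paths. Does one new bond run ahead of its partner? N2-C9 and N6-C7 are about equally far along at the transition state of the substituted carbon at terminal nitrogen path. Look at the lengths on that path once again. N6-C7 at the transition state of the substituted carbon at terminal nitrogen path, 2.21 Å, is longer than N2-C9, 2.17 Å. Now do the same for the other path. At the transition state of the substituted carbon at substituted nitrogen path, N6-C9 and N2-C7 are about equally far along. And its lengths? N6-C9 at the transition state of the substituted carbon at substituted nitrogen path, 2.12 Å, is shorter than N2-C7, 2.24 Å.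

What about the two products? The reaction energy in electronic energy between the separate, relaxed molecules of the two sides at ωB97M-V/def2-TZVP//B3LYP-D3(BJ)/def2-SVP in the gas phase on the substituted carbon at terminal nitrogen path, -76.1 kcal/mol, and that on the substituted carbon at substituted nitrogen path, -76.4 kcal/mol, are about the same.

One last look at the barriers. The barrier in electronic energy above the separated molecules at B3LYP-D3(BJ)/def2-SVP in the gas phase on the substituted carbon at substituted nitrogen path, 14.4 kcal/mol, is lower than that on the substituted carbon at terminal nitrogen path, 16.0 kcal/mol.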